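`CC[C:1]#[N+:9][CH2-:4].COC[C:8]#[N:7]`

Take the two bonds that have to be made, C1-C8 and C4-N7, and read them off the step as drawn: `CC[C:1]#[N+:9][CH2-:4].COC[C:8]#[N:7]>>CC[C:1]1=[N:9][CH2:4][N:7]=[C:8]1COC`. Nothing is drawn as breaking. What do the structures tell you? C1, N9 and C4 form a chain in `[CH2-:4][N+:9]#[C:1]CC`, with a formal plus on N9 and a formal minus on C4, and C8 and N7 make up the cyano group of `COC[C:8]#[N:7]`. C8-N7 and C1-N9 are each drawn triple on the left and double on the right. The drawn product carries a five-membered ring, with the ethyl group on C1 and the methoxymethyl group on C8. The step drawn here, read from left to right, is a 1,3-dipolar cycloaddition of a nitrile ylide to a nitrile.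

The saddle point and the minima on both sides were optimised at B3LYP-D3(BJ)/def2-SVP in gas phase. Every other level you meet today is a single point on those geometries. So what do you want to know? How high is this saddle point, what happens to the count when you change its starting point, and what does each of the other levels give?

Start with the geometry's own level. Energies are given in electronic energy at B3LYP-D3(BJ)/def2-SVP in the gas phase, unless something else is named, and a barrier is counted from the separated molecules. How high is the climb from the two separate molecules? The calculation finds a barrier in electronic energy above the separated molecules at B3LYP-D3(BJ)/def2-SVP in the gas phase that comes to 1.9 kcal/mol. For the two ends of the step you get a reaction energy of -64.5 kcal/mol in electronic energy between the separate, relaxed molecules of the two sides at B3LYP-D3(BJ)/def2-SVP in the gas phase. Now start from the complex that the two partners form. How high is the saddle point from there? This start yields a barrier in electronic energy above the complex of the two partners at B3LYP-D3(BJ)/def2-SVP in the gas phase that comes to 8.2 kcal/mol. Counted from the complex of the two partners the barrier in electronic energy at B3LYP-D3(BJ)/def2-SVP in the gas phase is 6.3 kcal/mol higher than counted from the separated molecules. Keep basis-set superposition in mind: with a double-zeta basis, partners that sit close use each other's basis functions, so the complex and the saddle point both come out a few kcal/mol too low relative to the separated molecules.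

Now keep the geometries and change the level of the single point. Begin with the basis set alone and take B3LYP-D3(BJ)/6-31G(d). What does this level give for the saddle point? From the separated molecules you get a barrier in electronic energy above the separated molecules at B3LYP-D3(BJ)/6-31G(d)//B3LYP-D3(BJ)/def2-SVP in the gas phase that comes to 0.3 kcal/mol. From the complex you get a barrier in electronic energy above the complex of the two partners at B3LYP-D3(BJ)/6-31G(d)//B3LYP-D3(BJ)/def2-SVP in the gas phase that comes to 7.0 kcal/mol. For the two ends of the step, you now read a reaction energy of -66.2 kcal/mol in electronic energy between the separate, relaxed molecules of the two sides at B3LYP-D3(BJ)/6-31G(d)//B3LYP-D3(BJ)/def2-SVP in the gas phase. And the shift against the geometry's own level? Set against B3LYP-D3(BJ)/def2-SVP, B3LYP-D3(BJ)/6-31G(d)//B3LYP-D3(BJ)/def2-SVP lowers the barrier, counted from the separated molecules, by 1.6 kcal/mol, both in electronic energy in the gas phase.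

Then comes B3LYP/6-31G(d), with that same basis set and on those same geometries. What barrier stands there? Here you find a barrier in electronic energy above the separated molecules at B3LYP/6-31G(d)//B3LYP-D3(BJ)/def2-SVP in the gas phase that comes to 5.6 kcal/mol. The two ends of the step show a reaction energy of -60.8 kcal/mol in electronic energy between the separate, relaxed molecules of the two sides at B3LYP/6-31G(d)//B3LYP-D3(BJ)/def2-SVP in the gas phase. And the shift this time? Set against B3LYP-D3(BJ)/def2-SVP, B3LYP/6-31G(d)//B3LYP-D3(BJ)/def2-SVP raises the barrier, counted from the separated molecules, by 3.7 kcal/mol, both in electronic energy in the gas phase.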